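What happens when this ring gives up its sulfur dioxide, and how high is the barrier?

Start with the groups that sit on and next to the reacting atoms in the step as drawn: `C[C@H:6]1[CH:7]=[C:4](c2ccc(Cl)cc2)[CH2:9][S:3]1(=O)=O>>C/[CH:6]=[CH:7]\[C:4](c1ccc(Cl)cc1)=[CH2:9].O=[S:3]=O`.

The step drawn here, read from left to right, is a cheletropic loss of sulfur dioxide from a 3-sulfolene to a diene.

The reactant is a ring of five members, four carbons and one sulfur. S3 carries two oxygens and is bonded to two ring carbons, C6 and C9. C6 bears a methyl group and one hydrogen, and it is a stereocentre as drawn. C9 is a methylene group with two hydrogens. C7 bears one hydrogen, and C4 bears a para-chlorophenyl group. C7-C4 is the one double bond of the ring, between the two carbons that have no bond to sulfur. The methyl group, the aryl ring and its chlorine have no bond among those that change.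

Two bonds break, C6-S3 and C9-S3, and these are the two bonds that hold sulfur in the ring. S3 and its two oxygens end as a separate molecule, sulfur dioxide. The other changes lie along the carbon chain C6, C7, C4, C9. In that chain, C6-C7 rises to a double bond, C7-C4 drops to a single bond, and C4-C9 rises to a double bond. In the open-chain product, C6 bears its methyl group and one hydrogen and is no longer a stereocentre, with the methyl group and C4 drawn cis across C6-C7. C9 is now a terminal methylene, and C4 carries the aryl ring between the two double bonds.

Counted from the reactant at its lowest located minimum; in this class one molecule passes through the saddle point; all at B3LYP-D3(BJ)/def2-SVP in the gas phase, the geometries and harmonic frequencies too.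

The energy that vibrations keep at absolute zero, the zero-point energy, differs between starting point and saddle point: that difference is added.

In electronic energy 23.8 kcal/mol, with zero-point energy 21.6 kcal/mol: this reaction's correction comes to -2.2 kcal/mol.

Over 488 counted reactions of the class: a median of -2.0 kcal/mol, -2.2 kcal/mol to -1.7 kcal/mol for four in five.

Among these reactions a correction of -2.0 kcal/mol brought the electronic barrier to the one with zero-point energy, within a margin of 0.3 kcal/mol, in at least four cases in five.

For this reaction the median correction gives 21.8 kcal/mol, the computed barrier 21.6 kcal/mol: a gap of 0.2 kcal/mol, inside the margin. On the same geometries the more reliable ωB97M-V/def2-TZVP gives this step an electronic barrier of 38.3 kcal/mol.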